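In the step `C[C:7]([CH3:5])=[CH:6]/[C:1](C)=[N:2]/c1ccc(F)cc1>>C[C:7](=[CH2:5])/[CH:6]=[C:1](/C)[NH:2]c1ccc(F)cc1`, the imine nitrogen N2 bears a para-fluorophenyl group and no hydrogen, the imine carbon C1 bears a methyl group, its neighbour C6 bears one hydrogen, and C7 bears two methyl groups, of which one is C5, with H5 among its three hydrogens. The step drawn here, read from left to right, is a [1,5] sigmatropic shift of hydrogen from a methyl group, cis to the imine carbon and facing the lone pair of nitrogen, to the nitrogen of a 1-azadiene, giving a dienamine. The reactant is an open chain of five heavy atoms, C5, C7, C6, C1 and N2, in which C7-C6 and C1-N2 are drawn as double bonds and C5-C7 and C6-C1 as single bonds. In the step, H5-C5 breaks and H5-N2 forms. Along the chain, C5-C7 rises to a double bond, C7-C6 drops to a single bond, C6-C1 rises to a double bond, and C1-N2 drops to a single bond. New in the product is the N-H bond: N2 now bears the former H5, the fluorophenyl ring and C1, while C5 has become a methylene end with two hydrogens. Counted from the reactant at its lowest located minimum: electronic energies, gas phase, geometries from B3LYP-D3(BJ)/def2-SVP throughout. +0.4 kcal/mol: by so much this step's barrier moves from M06-2X/def2-TZVP, 28.3 kcal/mol, to ωB97M-V/def2-TZVP, 28.7 kcal/mol. Computed alike, 193 steps of its class show a median move of +0.5 kcal/mol; eight of ten of those steps lie between +0.2 kcal/mol and +0.8 kcal/mol: this step lies inside that span. For a next step of this class computed alike, add the class's median to its barrier at M06-2X/def2-TZVP and allow 0.3 kcal/mol either way for the barrier at ωB97M-V/def2-TZVP: eight of ten or more of the steps counted came within the allowance. With no median added, this step's two barriers, 28.3 kcal/mol and 28.7 kcal/mol, are 0.4 kcal/mol apart; the sum with the median, 28.8 kcal/mol, is 0.1 kcal/mol off, within the allowance. This step is one of the 193 steps counted.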